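An allyl group on the nitrone nitrogen and a methylthio group on one alkyne carbon are what the two structures carry beside their reacting atoms: `C=CC[N+:7](=[CH2:8])[O-:3].CS[C:4]#[CH:6]>>C=CC[N:7]1[CH2:8][CH:6]=[C:4](SC)[O:3]1`. The step drawn here, read from left to right, is a 1,3-dipolar cycloaddition of a nitrone to an alkyne.

In the nitrone `C=CC[N+:7](=[CH2:8])[O-:3]`, N7 bears a formal positive charge and three substituents: the allyl group, attached through its methylene carbon; the oxygen O3, which bears a formal negative charge; and the methylene end C8, joined to N7 by a double bond. C8 carries two hydrogens. The carbon-carbon double bond of the allyl group stands in the product as it stands in the nitrone, outside the bond changes as drawn. In the alkyne `CS[C:4]#[CH:6]`, C4 and C6 are joined by a triple bond. C4 bears the sulfur of the methylthio group, and C6 is the terminal alkyne carbon, bearing one hydrogen. The labels pair the ends of the two partners: the carbon end of the nitrone meets the hydrogen-bearing alkyne carbon, and the oxygen end meets the sulfur-bearing one. Two bonds form, C8-C6 and O3-C4. C8-N7 drops to a single bond, and C6-C4 is a double bond in the product as drawn. The product `C=CC[N:7]1[CH2:8][CH:6]=[C:4](SC)[O:3]1` is a five-membered ring of N7, C8, C6, C4 and O3 with no formal charges: C4 now bears the ring oxygen and the methylthio group, C6 its hydrogen, and N7 the allyl group.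

Gas phase, electronic energies, barriers from the separated molecules; the geometries come from B3LYP-D3(BJ)/def2-SVP. From M06-2X/def2-TZVP to ωB97M-V/def2-TZVP this step's barrier goes from 12.1 kcal/mol to 11.5 kcal/mol: by -0.6 kcal/mol. That move has a median of -1.2 kcal/mol in its class (194 steps computed alike) and runs from -1.9 kcal/mol to -0.8 kcal/mol in eight of ten: this step lies over the upper end of that span. A next step of this class computed alike: its barrier at M06-2X/def2-TZVP plus the class's median, give or take 0.7 kcal/mol, is what to expect at ωB97M-V/def2-TZVP: it held in eight of ten or more of these steps. Tried on this step: 10.9 kcal/mol expected, 11.5 kcal/mol found at ωB97M-V/def2-TZVP: off by 0.6 kcal/mol, inside the allowance.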